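`NC1NC(=O)[NH:4][CH:7]=[CH:5]1`

Which bonds between N4, C5 and C7 have to be made and broken in `NC1NC(=O)[NH:4][CH:7]=[CH:5]1>>N[C@H]1NC(=O)[N@@H+:4]2[CH-:7][C@H:5]12`? The steps of one class all share one pattern of changing bonds between the same elements; in this step a carbon-nitrogen bond forms and a carbon-carbon double bond becomes a single bond; the members are steps that start from one molecule, taken from a public data set and computed anew. Of a structure only the changing bonds, and which of them have an atom in common, decide on membership; 10 non-hydrogen atoms is the largest member's size.

What is the reactant? It is a six-membered ring holding a urea unit, with two ring nitrogens on either side of the carbonyl carbon. One of these nitrogens is N4, which bears a hydrogen and is bonded to C7. C7 and C5 each carry one hydrogen and are joined by the ring's carbon-carbon double bond. C5 is also bonded to a ring carbon that carries an amino group and a hydrogen, and this carbon is bonded to the second urea nitrogen.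

What has to happen at the reacting atoms? N4-C5 forms, joining N4 to the alkene carbon that it is not yet bonded to. C7-C5 drops to a single bond. No bond breaks.

What is new in the product? N4, C5 and C7 now make up a three-membered ring. A five-membered ring runs through N4, the carbonyl carbon, the second urea nitrogen, the amino-bearing carbon and C5, and it shares N4-C5 with the three-membered ring. N4 bears a hydrogen and a formal positive charge, C7 bears a hydrogen and a formal negative charge, and C5 bears a hydrogen.

Counted from the minimum at the reactant end of the path: electronic energies, gas phase, geometries from B3LYP-D3(BJ)/def2-SVP throughout. -2.1 kcal/mol: by so much this step's barrier moves from M06-2X/def2-TZVP, 94.1 kcal/mol, to ωB97M-V/def2-TZVP, 92.0 kcal/mol. That move has a median of -1.2 kcal/mol in its class (96 steps computed alike) and runs from -2.0 kcal/mol to 0.0 kcal/mol in eight of ten: this step lies under the lower end of that span. The barrier at ωB97M-V/def2-TZVP of a next step computed alike is estimated by its barrier at M06-2X/def2-TZVP with the class's median added, give or take 1.2 kcal/mol: eight of ten or more of the counted steps lay inside. With nothing added this step's barriers at M06-2X/def2-TZVP and at ωB97M-V/def2-TZVP lie 2.1 kcal/mol apart; adding the median gives 92.9 kcal/mol and leaves 0.9 kcal/mol: within the allowance; that allowance is the span's longer side from the median: a step can lie beyond the end nearer the median and within the allowance. This step is itself among the 96 steps counted.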